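`C[C@@H]1CC(=[O:11])[c:6]2c(c[o:4][c:9]2-[c:7]2[c:1]([OH:10])ccc[c:2]2[OH:8])[C@@H]1O`

The groups around C9-C7 hold the answer to your question of what it takes to turn the furan ring against the benzene ring. Here is the drawing: `C[C@@H]1CC(=[O:11])[c:6]2c(c[o:4][c:9]2-[c:7]2[c:1]([OH:10])ccc[c:2]2[OH:8])[C@@H]1O`

Of the four atoms beside the axis, O4 is bare, C6 belongs to a fused ring, C1 bears a hydroxy group and C2 bears a hydroxy group. The carbon bonded to C6 carries the ketone oxygen O11. What happens here is the passage of two joined aromatic rings through one plane. All bonds stay in place from start to end, and the calculation follows the turn about C9-C7. The neural network potential OrbMol v2 provided both geometries and energies.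

The forecaster worked from the drawing alone. On the O4 side, the forecaster saw a bare furan oxygen that let O8 sit nearby and H8 give a weak hydrogen bond, a mild pull toward flatness. On the C6 side, the forecaster saw the fused ring lock the ketone with O11 aimed back at the aryl group, and a rough sketch of the flat form put O10 impossibly near O11, with H10 squeezed between them. That hydrogen bond, the forecaster reasoned, softened the crowding but could not remove it, and bonds would have to splay apart. For the start the forecaster pictured a strongly twisted form in which H10 reached O11 out of plane while H8 kept some contact with O4, with conjugation pulling toward small twists and the oxygen contact toward large ones. Crossing the plane was judged to pay for the compressed oxygens and the in-plane bending, partly repaid by better conjugation and a short hydrogen bond, and the forecaster committed to a moderate barrier.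

Here is what the calculation found. At the saddle point C6 faces C1 and O4 faces C2. The twist of one ring against the other reads 7° in the transition state, against about 45° at the start and about 45° at the end. The torsion angle C6-C9-C7-C2 is 170° at the transition state. The angle C6-C9-C7 goes from 138° at the start to 142° in the transition state and to 138° at the end. On the edge where C6 faces C1, the closest contact at the transition state is O11···H10 at 1.53 Å. Where O4 passes C2, the nearest approach is O4···H8 at 1.68 Å. C2-O8 turns as well on the way, and C1-O10 turns as well on the way.

Energies are gas-phase electronic energy, counted from the starting minimum. The turn costs an 8.5 kcal/mol barrier. A single starting conformer lies behind the barrier. The end minus the start is 0.3 kcal/mol, too little to call one the lower. The potential imitates ωB97M-V with def2-TZVPD.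

Now the verdicts: the guess for the barrier, 9.0 kcal/mol, was 0.5 kcal/mol too high. The forecast of 50° for the twist at the start was about 5° too wide. The passage with C6 facing C2 was not computed.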